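The reactant `CC(=O)[C:9]1=[CH:4]CCC[C@@H:2]1[N:8]=[N+:3]=[N-:5]` carries an azide group on C2, a ring carbon that also holds one hydrogen, and next to C2 stands C9, which bears the acetyl group and is joined by the ring double bond to C4. The product is `CC(=O)[C:9]1=[CH:2]CCC[C@H:4]1[N:5]=[N+:3]=[N-:8]`. As drawn, from left to right, this step is a [3,3]-sigmatropic shift of an allylic azide (Winstein rearrangement). The two sides of this step are mirror images of one molecule, which a drawing without stereo marks does not show: the step is degenerate. The ring has six members, all carbon, and three of them are methylene carbons. The azide chain runs N8, N3, N5: N8 is bonded to C2, N3 is the central nitrogen with the formal positive charge, and N5 is the terminal nitrogen with the formal negative charge. In the step the N8-C2 bond breaks and the new bond N5-C4 forms. C9-C4 drops to a single bond and C2-C9 rises to a double bond. In the product the azide group is attached through N5, and N8 is the terminal nitrogen with the formal negative charge. C4 there bears the azide group and one hydrogen, and C2 is an alkene carbon with one hydrogen. The stereocentre of the reactant is C2; that of the product is C4. No structure was relaxed in a solvent model: each such model acts on the gas-phase geometries as they are; all barriers rest on electronic energies from B3LYP-D3(BJ)/def2-SVP; as its zero a barrier has the reactant at its lowest located minimum. This step's barrier stands at 24.8 kcal/mol in the gas phase and at 23.9 kcal/mol in a conductor-like polarizable continuum model of toluene: the change of medium shifts the barrier by -0.9 kcal/mol. Across the 140 steps counted in this class, the median shift of the barrier is -0.9 kcal/mol; eight of ten lie between -1.4 kcal/mol and -0.4 kcal/mol; this step does not belong to those counted and lies within that span; most steps with a note of their own were left out of such counts, and so was this one. When a further step of the class is taken up, the estimate of the barrier in the conductor-like model of toluene is the value in the gas phase less 0.9 kcal/mol, the margin being 0.5 kcal/mol, the span's greatest distance from the median; what the margin covers is the shift's spread among the counted steps, not a model's error; more than half of the median shift is margin here (0.5 kcal/mol of 0.9 kcal/mol): the direction carries to a further step, the size much less so. For the step at hand, 24.8 kcal/mol less 0.9 kcal/mol gives 23.9 kcal/mol, the very value computed in the conductor-like model of toluene, to the tenth; with nothing taken off the gap would be 0.9 kcal/mol.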